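On the left of `C[S@:8](=O)Cc1ccccc1.C[C:3](=[O:1])[O:6][OH:4]>>C[S@:8](=O)(Cc1ccccc1)=[O:4].C[C:3]([OH:1])=[O:6]`, the sulfur S8 of the sulfoxide carries a methyl group, a benzyl group and one oxygen, with a defined configuration drawn at S8; in the peracid, the carbon C3 carries a methyl group, a double bond to O1 and a single bond to O6, and the chain runs on from O6 to O4, which bears the hydrogen H4. As drawn, from left to right, this step is an oxidation of a sulfoxide to a sulfone by a peracid. The barrier is computed for the neutral sulfoxide and the neutral peracid in the gas phase, so it gives no rate, and this step alone does not show how a sulfoxide compares with its sulfide.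

The peroxide link of the peracid is O4-O6, and O4 is its outer oxygen, the one that holds H4. Two bonds form in the drawing: S8-O4 joins the peracid's outer oxygen to the sulfur, and H4-O1 puts the hydrogen on the oxygen that was double-bonded to C3. Two bonds break: O4-O6, the peroxide link itself, and O4-H4. The hydrogen stays within the peracid's own atoms, passing from one end of the chain O1, C3, O6, O4 to the other. At C3, O6-C3 rises to a double bond and C3-O1 drops to a single bond. The acetic acid that results has O1 as its hydroxy oxygen and O6 as its carbonyl oxygen. The sulfone has O4 as the second oxygen on S8.

Counted from the separated molecules: electronic energies, gas phase, geometries from B3LYP-D3(BJ)/def2-SVP throughout. This step's barrier reads 21.1 kcal/mol at M06-2X/def2-TZVP and 17.4 kcal/mol at ωB97M-V/def2-TZVP, a move by -3.7 kcal/mol. In its class, 44 steps computed alike, the same change comes to -3.4 kcal/mol in the median and to between -3.8 kcal/mol and -3.1 kcal/mol in eight of ten: this step lies inside that span. For a next step of this class computed alike, add the class's median to its barrier at M06-2X/def2-TZVP and allow 0.4 kcal/mol either way for the barrier at ωB97M-V/def2-TZVP: eight of ten or more of the counted steps lay inside. If nothing is added, this step's barrier at M06-2X/def2-TZVP is 3.7 kcal/mol off the one at ωB97M-V/def2-TZVP; the class's median added gives a sum of 17.7 kcal/mol, 0.3 kcal/mol away: within the allowance. This step is itself among the 44 steps counted.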